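`CC[c:5]1o[cH:3][cH:1][cH:7]1.N#C[C:2](C#N)=[CH2:4]>>CC[C@@:5]12O[C@@H:3]([CH:1]=[CH:7]1)[C:2](C#N)(C#N)[CH2:4]2`

`CS[c:5]1o[cH:3][cH:1][cH:7]1.N#C[C:2](C#N)=[CH2:4]>>CS[C@@:5]12O[C@@H:3]([CH:1]=[CH:7]1)[C:2](C#N)(C#N)[CH2:4]2`

The two reactions drawn here belong to one class: read from left to right, each is a Diels-Alder reaction.

Both the ethyl member and the methylthio member use the same alkene and the same ring skeleton. The alkene carries two cyano groups on C2 and a bare methylene end at C4. The other partner is a furan: a ring of five atoms, one oxygen and four carbons, with C5 and C3 bonded to the oxygen and C7 and C1 lying between them. In each reaction two bonds form, C5-C4 and C3-C2, and none breaks. C5-C7, C1-C3 and C4-C2 each drop to a single bond, and C7-C1 rises to a double bond. The one change from reaction to reaction is the group on C5, an atom that takes one of the new bonds: the ethyl member has an ethyl group there, and the methylthio member has a methylthio group, joined through sulfur. C3 carries a hydrogen in both. Each product has a new six-membered carbon ring made of C5, C4, C2, C3, C1 and C7, with the oxygen bridging C5 and C3. Both cyano groups stay on C2, and the varied group stays on C5.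

Both levels use one set of geometries, optimised at B3LYP-D3(BJ)/def2-SVP; a gap is called only where it is larger than 1.0 kcal/mol; either member's barrier starts from the separated molecules; the numbers compared are electronic energies in the gas phase.

The ethyl member's barrier stands at 6.6 kcal/mol and the methylthio member's at 8.4 kcal/mol at B3LYP-D3(BJ)/def2-SVP; between the two lies a gap of 1.8 kcal/mol, the ethyl member being the lower.

At B3LYP-D3(BJ)/def2-TZVP, the ethyl member has a barrier of 9.6 kcal/mol and the methylthio member one of 11.9 kcal/mol: the ethyl member has the lower barrier, by 2.3 kcal/mol.

From B3LYP-D3(BJ)/def2-SVP to B3LYP-D3(BJ)/def2-TZVP the ethyl member's barrier moves by +3.0 kcal/mol and the methylthio member's by +3.5 kcal/mol; with its sign, as the methylthio member's barrier less the ethyl member's, the gap reads +1.8 kcal/mol and then +2.3 kcal/mol: a move of 0.5 kcal/mol.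

With 3,505 pairs of 3,749 reactions of this class counted, the sizes of the moves have these medians: 4.1 kcal/mol for a barrier, 0.3 kcal/mol for a gap; for eight of ten gaps the move is 0.7 kcal/mol or less; among the 2,051 pairs with a called gap at B3LYP-D3(BJ)/def2-SVP the order is the same at B3LYP-D3(BJ)/def2-TZVP for 1,809, the other way round for 2 and too close to call for 240; this pair is one of those counted.

Turning to a further pair of the class, what the gap is at B3LYP-D3(BJ)/def2-SVP serves as the estimate at B3LYP-D3(BJ)/def2-TZVP, and eight of ten stay within 0.7 kcal/mol of that; the barriers themselves move at least twice as far: 4.1 kcal/mol in the median against 0.3 kcal/mol; none of these numbers says how accurate either level is.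

The gap of this pair moves by 0.5 kcal/mol, which lies within the 0.7 kcal/mol that covers eight cases of ten; the ethyl member has the lower barrier at B3LYP-D3(BJ)/def2-SVP and at B3LYP-D3(BJ)/def2-TZVP alike: the order holds.

How often such an estimate holds was counted on some computed cases of the class; for further cases it may hold less often.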